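Take the enone as drawn, `C[C:7](=[O:3])/[CH:6]=[C:1](\[CH3:2])c1ccc(C(F)(F)F)cc1`, and look at what hangs on C1. That carbon carries the methyl carbon C2, the alkene carbon C6 and a 4-(trifluoromethyl)phenyl ring. C6 is joined to the carbonyl carbon C7, which bears O3 and a second methyl group. The reaction as drawn is `C[C:7](=[O:3])/[CH:6]=[C:1](/c1ccc(C(F)(F)F)cc1)[CH3:2]>>C/[C:7]([OH:3])=[CH:6]/[C:1](c1ccc(C(F)(F)F)cc1)=[CH2:2]`. One hydrogen, H2, moves from C2 onto O3: H2-C2 breaks and H2-O3 forms. C2-C1 rises to a double bond, C1-C6 drops to a single bond, C6-C7 rises to a double bond and C7-O3 drops to a single bond, which leaves a dienol. The other member, `C[C:7](=[O:3])/[CH:6]=[C:1](\[CH3:2])C(C)C`, has an isopropyl group on C1 in place of the ring, and everything else stays as it was. The group that varies stands on C1, right next to C2, the carbon that gives up H2.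

The forecaster pictured the five heavy atoms C2, C1, C6, C7 and O3 sharing a delocalized system at the transition state. The aryl ring should extend that delocalization, and its trifluoromethyl group should pull density out of the framework. The same ring would already be conjugated in the reactant, but the forecaster reasoned that a net stabilization should remain. The isopropyl group would offer only mild electron donation, which should do nothing to help. The forecaster expected the aryl member to have the lower barrier, and it guessed a definite size for the gap.

Barriers are counted from the reactant at its lowest located minimum; unless something else is named they are given in electronic energy, in the gas phase, at ωB97M-V/def2-TZVP//B3LYP-D3(BJ)/def2-SVP. On the order of the two barriers, the blind forecast that the 4-(trifluoromethyl)phenyl member would have the lower barrier holds: the barrier in electronic energy above the reactant at its lowest located minimum at ωB97M-V/def2-TZVP//B3LYP-D3(BJ)/def2-SVP in the gas phase for the isopropyl member, 30.2 kcal/mol, is higher than that for the 4-(trifluoromethyl)phenyl member, 28.9 kcal/mol. Going from one member to the other, the barrier in electronic energy above the reactant at its lowest located minimum at ωB97M-V/def2-TZVP//B3LYP-D3(BJ)/def2-SVP in the gas phase of the isopropyl member lies 1.3 kcal/mol above that of the 4-(trifluoromethyl)phenyl member. The blind forecast of 1.5 kcal/mol for the gap by which the 4-(trifluoromethyl)phenyl member would lie below the other, both barriers taken in electronic energy above the reactant at its lowest located minimum at ωB97M-V/def2-TZVP//B3LYP-D3(BJ)/def2-SVP in the gas phase, came out 0.2 kcal/mol too large, which counts as a hit.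

Now to the transition states themselves. Bond orders are Wiberg bond orders in the IAO basis, at B3LYP-D3(BJ)/def2-SVP. The bond to ask about now is H2-C2, the one at the carbon beside the changed group, and then H2-O3. H2-C2 and H2-O3 are about equally far along at the transition state of the 4-(trifluoromethyl)phenyl member. For the other member the answer comes in the same terms: at the transition state of the isopropyl member, H2-C2 and H2-O3 are about equally far along. Setting the two structures next to each other, the two members are about the same in the H2-O3 distance, the H2-C2 distance, the share of its change in bond order that H2-O3 has made and the share of its change in bond order that H2-C2 has made, all at the transition state. As for position along the path, the transition state is central in both members.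

That leaves where the step ends, at the two dienols: the reaction energy in electronic energy between the separate, relaxed molecules of the two sides at ωB97M-V/def2-TZVP//B3LYP-D3(BJ)/def2-SVP in the gas phase for the 4-(trifluoromethyl)phenyl member, 9.1 kcal/mol, is lower than that for the isopropyl member, 10.2 kcal/mol. One comparison remains, taken with the method used for the geometries: the barrier in electronic energy above the reactant at its lowest located minimum at B3LYP-D3(BJ)/def2-SVP in the gas phase for the isopropyl member, 27.4 kcal/mol, is higher than that for the 4-(trifluoromethyl)phenyl member, 26.3 kcal/mol.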